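How high is the barrier when these two molecules join, and what does the transition state look like?

Let us begin with what a forecaster could see before any calculation was done. It had the structures, the bonds that change, the level of theory, the medium and the question, and it had no number from the calculation. Here is the step as drawn: `[CH:7]#[N+:4][CH2-:8].C[Si](C)(C)C[C:1]#[CH:3]>>C[Si](C)(C)C[C:1]1=[CH:3][CH:7]=[N:4][CH2:8]1`. As drawn, from left to right, this step is a 1,3-dipolar cycloaddition of a nitrile ylide to an alkyne. Partner A is `[CH:7]#[N+:4][CH2-:8]`, which bears N4, C7 and C8, and partner B is `[CH:3]#[C:1]C[Si](C)(C)C`, which bears C1 and C3.

Read the drawing slowly. In partner A, N4 stands between C7 and C8: a triple bond joins it to C7, a single bond joins it to C8, N4 bears the positive charge and C8 the negative one. In partner B, a triple bond joins C1 to C3. C3 is the terminal carbon with its hydrogen, and C1 carries a methylene group that leads on to the trimethylsilyl group. Two new bonds are drawn, C7-C3 and C8-C1. The product has a five-membered ring with one nitrogen in it. In the drawing, that ring holds a double bond between C1 and C3 and another between C7 and N4, and the trimethylsilylmethyl group stays on C1, outside the ring.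

Now the forecast. From these structures the forecaster reasoned that a dipole with no substituents on either end should be highly reactive. It expected a strongly exergonic step, and it concluded that the transition state should be early on the path. Both forming distances should then be long. The forecaster judged that C8 pairing with C1 would be the stronger nucleophile-electrophile interaction, so that C8-C1 should be the shorter distance and C7-C3 the longer one. The electronic barrier should be low, and the free-energy barrier should owe its height mainly to the loss of translational and rotational entropy when two molecules combine.

With that in mind, we can turn to the calculation. What follows is free energy (low modes after Grimme, 1 atm) at M06-2X/def2-TZVP on geometries from B3LYP-D3(BJ)/def2-SVP in the gas phase, with each barrier counted from the separated molecules, wherever nothing else is named. Look first at the two ends of the step, where the calculation gives a reaction energy of -70.2 kcal/mol at M06-2X/def2-TZVP//B3LYP-D3(BJ)/def2-SVP in the gas phase, in free energy (low modes after Grimme, 1 atm), between the separate, relaxed molecules of the two sides. For the climb to the transition state, the opening figure is a barrier of 8.2 kcal/mol at B3LYP-D3(BJ)/def2-SVP in the gas phase, in electronic energy, above the separated molecules. Next comes a barrier of 24.8 kcal/mol at M06-2X/def2-TZVP//B3LYP-D3(BJ)/def2-SVP in the gas phase, in free energy (low modes after Grimme, 1 atm), above the separated molecules. The blind forecast of 22.0 kcal/mol for the barrier in free energy (low modes after Grimme, 1 atm) above the separated molecules at M06-2X/def2-TZVP//B3LYP-D3(BJ)/def2-SVP in the gas phase turned out 2.8 kcal/mol too low.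

Now the geometry of that transition state. The optimised structure has C7-C3 measuring 2.43 Å at the transition state. The forecast of 2.45 Å for C7-C3 turned out 0.02 Å too long, which counts as a hit. The other new bond comes in with C8-C1 measuring 2.45 Å. The forecast of 2.30 Å for C8-C1 turned out 0.15 Å too short, which counts as a hit. Set side by side, C7-C3 at the transition state, 2.43 Å, and C8-C1, 2.45 Å, are about the same. At the other end of the path stand C7-C3 measuring 1.47 Å at the product end of the path and C8-C1 measuring 1.51 Å.

What does it take to bring the partners into this shape? The electronic distortion energy of partner B at B3LYP-D3(BJ)/def2-SVP in the gas phase, 7.8 kcal/mol, is smaller than that of partner A, 10.9 kcal/mol. For the contact between them, the calculation has an electronic interaction energy of -10.4 kcal/mol between the two distorted partners at the transition state at B3LYP-D3(BJ)/def2-SVP in the gas phase.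

Now the frontier orbitals of the separate partners. The calculation places the HOMO of partner A at -5.8 eV at B3LYP-D3(BJ)/def2-SVP and the LUMO of partner A at -0.5 eV at B3LYP-D3(BJ)/def2-SVP. For partner B it places the HOMO of partner B at -6.8 eV at B3LYP-D3(BJ)/def2-SVP and the LUMO of partner B at 1.1 eV at B3LYP-D3(BJ)/def2-SVP. Across the pair, the gap from the HOMO of partner B to the LUMO of partner A at B3LYP-D3(BJ)/def2-SVP, 6.3 eV, is smaller than the gap from the HOMO of partner A to the LUMO of partner B at B3LYP-D3(BJ)/def2-SVP, 6.8 eV.

Charges and bond orders come next. Charges are IAO charges and bond orders are Wiberg bond orders in the IAO basis, at B3LYP-D3(BJ)/def2-SVP. Between the partners, partner A has given up 0.08 e of charge at the transition state, and partner B has taken up 0.08 e of charge at the transition state. For partner A, the path begins with -0.21 e on C7 at the reactant end of the path beside -0.26 e on C8. Its transition state has -0.12 e on C7 at the transition state beside -0.23 e on C8. For partner B, the path begins with -0.26 e on C3 at the reactant end of the path beside -0.04 e on C1. Its transition state has -0.26 e on C3 at the transition state beside -0.07 e on C1.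

Then the bonds themselves. The transition state has C7-C3 with a bond order of 0.23 and C8-C1 with a bond order of 0.21. Inside the partners stand C3-C1 with a bond order of 2.60 and N4-C8 with a bond order of 1.47. The path runs in one stage, and along the path C8-C1 and C7-C3 change together. In terms of progress, C7-C3 has covered 20% of the way to its product bond order at the transition state, and C8-C1 has covered 21% of the way to its product bond order. C8-C1 and C7-C3 are about equally far along at the transition state. The two forming bonds have made 20% of their change in bond order on average at the transition state. As for the place of the transition state on the path, the blind forecast that the transition state would be early holds: this is an early transition state.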